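The question: for the step `[O:6]=[CH:9][NH:1][CH3:2]>>[H]/[N:1]=[CH:9]/[O:6][CH3:2]`, how much energy does the path demand, and how are the bonds arranged at its top?

The forecaster could see the structures, the bonds that change, the level and the medium, but it could see no number of the calculation. As drawn, C2 is the methyl carbon on N1, and N1 is joined to C9, which carries the double bond to O6. C2-O6 forms and C2-N1 breaks, while N1-C9 rises to a double bond and C9-O6 drops to a single bond. C2, N1, C9 and O6 are the reacting atoms, and at the transition state they form a ring of four atoms.

The forecaster reasoned that a saturated methyl carbon would have no low-lying orbital to support a bridged arrangement. It reasoned that this carbon could not bond well to both ends at once. The forecaster argued that the amide group would largely lose its stabilisation on the way up. The forecaster concluded that these costs should make for a severe barrier. It pictured C2 bridging N1 and O6 in the ring. It expected C2-N1 to be stretched at the top, and it expected C2-O6 to be a touch shorter. The forecaster expected the product to lie above the reactant. It reasoned that a barrier so large beside the reaction energy should still keep the geometry close to symmetric. The forecaster concluded that the transition state should be central.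

Now the calculation takes over. The path has a single stage, and its top carries a single imaginary frequency of 690i cm-1. Energy comes next: what follows is electronic energy at M06-2X/def2-TZVP on geometries from B3LYP-D3(BJ)/def2-SVP in the gas phase wherever nothing else is named, with each barrier counted from the minimum at the reactant end of the path. The calculation gives a barrier in electronic energy above the minimum at the reactant end of the path at M06-2X/def2-TZVP//B3LYP-D3(BJ)/def2-SVP in the gas phase that comes to 78.3 kcal/mol. The blind forecast of 70.0 kcal/mol for the barrier in electronic energy above the minimum at the reactant end of the path at M06-2X/def2-TZVP//B3LYP-D3(BJ)/def2-SVP in the gas phase was 8.3 kcal/mol too low. Across the whole step stands a reaction energy of 15.2 kcal/mol in electronic energy between the minima at the two ends of the path at M06-2X/def2-TZVP//B3LYP-D3(BJ)/def2-SVP in the gas phase.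

The geometry of the methyl transfer is the next question. The bond from C2 to nitrogen spans a C2-N1 distance of 1.45 Å at the reactant end of the path and a C2-N1 distance of 2.16 Å at the transition state. The forecast of 2.08 Å for C2-N1 was 0.08 Å too short, which counts as a hit. Its counterpart on the oxygen side spans a C2-O6 distance of 1.42 Å at the product end of the path and a C2-O6 distance of 2.08 Å at the transition state. The forecast of 1.98 Å for C2-O6 was 0.10 Å too short, which counts as a hit. The motion across the top involves both bonds: of the stretching of the two forming and breaking bonds in the imaginary mode, C2-O6 makes up 50%.

Electrons come after geometry. The charges are IAO charges and the bond orders are of Wiberg's kind, in the IAO basis, at B3LYP-D3(BJ)/def2-SVP. The nitrogen has N1 with a charge of -0.32 e at the reactant end of the path and N1 with a charge of -0.48 e at the transition state. The oxygen has O6 with a charge of -0.47 e at the reactant end of the path and O6 with a charge of -0.45 e at the transition state. The methyl carbon has C2 with a charge of -0.28 e at the reactant end of the path and C2 with a charge of -0.21 e at the transition state.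

C2 holds its two partners with a bond order of 0.43 for C2-N1 and a bond order of 0.41 for C2-O6. Around C9 the ring shows a bond order of 1.59 for N1-C9 and a bond order of 1.41 for C9-O6. How far have the two bonds at C2 come? C2-N1 stands at 58% of its change in bond order, and C2-O6 stands at 43% of its change in bond order. On average the two forming and breaking bonds stand at 51% of their change in bond order. The blind forecast that the transition state would be central holds: the transition state is central.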